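Two groups stand on the reacting atoms of `O=[C:9]1[CH:7]=[C:3](c2ncco2)[C@@H:1]1F`: a fluorine on C1 and an oxazole ring on C3. C1 also carries one hydrogen and is the stereocentre of the molecule, while C3 carries no hydrogen. The oxazole ring is joined to C3 through its carbon between the ring nitrogen and the ring oxygen. The other two ring atoms are C7, which bears one hydrogen, and C9, the carbonyl carbon. Read around the ring, the carbons run C9, C7, C3, C1 and back to C9: a four-membered ring with a ketone at C9 and a ring double bond between C7 and C3. The fluorine thus stands on a neighbour of the carbonyl carbon, and the oxazole ring on the neighbour of C1 on the other side.

In this step the ring opens: C9-C1 breaks, and no new bond forms between atoms that were apart. C9-C7 rises to a double bond, C3-C1 rises to a double bond, and C7-C3 drops to a single bond. The product `O=[C:9]=[CH:7]/[C:3](c1ncco1)=[CH:1]\F` is an open chain of the same four carbons. At one end stands C9, double-bonded to its oxygen and to C7, and C7 keeps its hydrogen. C3 stands within the chain and still bears the oxazole ring. At the other end, C1 bears the fluorine and the hydrogen, and it is no longer a stereocentre. As drawn, the fluorine is cis to C7 across the double bond between C3 and C1, and trans to the oxazole ring. The five-membered oxazole ring is drawn the same on both sides of the arrow, and reactant and product are isomers.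

This reaction's class has a card, which rests on 59 reactions of our own computing; each is, as drawn, an electrocyclic ring opening of a cyclobutenone to a vinylketene, and has a path that joins its two ends; all of them have an aryl or hetaryl group as their varied group. Energies are electronic energies at ωB97M-V/def2-TZVP//B3LYP-D3(BJ)/def2-SVP in the gas phase; a barrier counts from the minimum at the reactant end of the path. From 24.1 kcal/mol to 37.2 kcal/mol run the middle eight tenths of the card's barriers; the median of all is 29.2 kcal/mol. With each member left out in turn, the median of the others misses its barrier by 4.5 kcal/mol on the mean and comes within two kcal/mol for 20% of them. Made without this reaction, the estimate is 29.1 kcal/mol. The calculation gives a barrier of 36.6 kcal/mol. Among the card's barriers this one lies inside the span that holds eight of ten. At 7.5 kcal/mol too low, the estimate's miss is larger than the card's mean error of 4.5 kcal/mol. At the saddle point, C9-C1 measures 2.11 Å to 2.17 Å in eight of ten of the card's reactions, 2.13 Å by the card's estimate and 2.12 Å in the calculation. By how far its bonds have changed, this is a central transition state.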